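`C[C:6](C)=[S+:8][O-:7].CC[C:4]#[C:2]C`

The question is what a difluoromethyl group on C4, in place of an ethyl group, does to the barrier and the transition state of the addition of `CC(C)=[S+][O-]` to an alkyne.

The alkyne `C[C:2]#[C:4]CC` carries the ethyl group on C4 and a methyl group on C2. In `C[C:2]#[C:4]C(F)F` the group on C4 is difluoromethyl, and the methyl group on C2 stays. The partner `C[C:6](C)=[S+:8][O-:7]` has two methyl groups on C6, which is double-bonded to S8, and S8 carries O7, with a positive formal charge on S8 and a negative one on O7. The reaction of the ethyl member, as drawn, is `C[C:6](C)=[S+:8][O-:7].CC[C:4]#[C:2]C>>CC[C:4]1=[C:2](C)[O:7][S:8][C:6]1(C)C`. Two bonds form, C6-C4 and O7-C2. C6-S8 drops to a single bond, and the product `CC[C:4]1=[C:2](C)[O:7][S:8][C:6]1(C)C` keeps a double bond between C4 and C2 inside a five-membered ring. The varied group therefore sits directly on an atom that takes up a new bond, and C2, the atom next to it, takes up the other one.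

From the structures, the forecaster reasoned that the two methyl groups on C6 would make this partner rich in electrons. An electron-poor alkyne should then react faster. The forecaster expected the fluorines to pull density out of the triple bond and to lower its empty orbital. The ethyl group was thought to do the opposite as a weak donor. The difluoromethyl member should therefore have the lower barrier, and the forecaster also guessed a size for the gap.

The level is ωB97M-V/def2-TZVP//B3LYP-D3(BJ)/def2-SVP in the gas phase and the energies are given in electronic energy, unless something else is named; a barrier is counted from the complex of the two partners. The blind forecast that the difluoromethyl member would have the lower barrier holds: the barrier in electronic energy above the complex of the two partners at ωB97M-V/def2-TZVP//B3LYP-D3(BJ)/def2-SVP in the gas phase for the difluoromethyl member, 27.7 kcal/mol, is lower than that for the ethyl member, 30.1 kcal/mol. On the size of the gap, the blind forecast of 3.0 kcal/mol for the gap by which the difluoromethyl member would lie below the other, both barriers taken in electronic energy above the complex of the two partners at ωB97M-V/def2-TZVP//B3LYP-D3(BJ)/def2-SVP in the gas phase, came out 0.6 kcal/mol too large, which counts as a hit. From the ethyl member to the difluoromethyl member, the barrier in electronic energy above the complex of the two partners at ωB97M-V/def2-TZVP//B3LYP-D3(BJ)/def2-SVP in the gas phase of the difluoromethyl member lies 2.4 kcal/mol below that of the ethyl member.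

Now the two transition states. By bond order is meant the Wiberg bond order in the IAO basis, by charge the IAO charge, at B3LYP-D3(BJ)/def2-SVP. The transition state is early in both members. The bond to ask about now is C6-C4, at the atom that carries the varied group. In the computed structures, C6-C4 at the transition state of the ethyl member, 2.25 Å, is shorter than that bond at the transition state of the difluoromethyl member, 2.31 Å. For the other new bond, O7-C2 at the transition state of the difluoromethyl member, 2.10 Å, is shorter than that bond at the transition state of the ethyl member, 2.17 Å.

The charges on the two alkyne carbons come next. On C4, the atom bearing the varied group, the charge on C4 at the transition state of the difluoromethyl member, -0.18 e, is more negative than that at the transition state of the ethyl member, -0.11 e. On its neighbour, the charge on C2 at the transition state of the ethyl member, 0.04 e, is more negative than that at the transition state of the difluoromethyl member, 0.10 e. On the side of the other partner, the two members are about the same in the charge on C6 and the charge on O7, all at the transition state.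

Where the step ends, the reaction energy in electronic energy between the minima at the two ends of the path at ωB97M-V/def2-TZVP//B3LYP-D3(BJ)/def2-SVP in the gas phase for the ethyl member, -38.2 kcal/mol, is higher than that for the difluoromethyl member, -43.5 kcal/mol. With the energies taken at the level of the geometries, the ethyl member has a barrier of 23.2 kcal/mol in electronic energy above the complex of the two partners at B3LYP-D3(BJ)/def2-SVP in the gas phase for the ethyl member. The difluoromethyl member has a barrier of 21.3 kcal/mol in electronic energy above the complex of the two partners at B3LYP-D3(BJ)/def2-SVP in the gas phase for the difluoromethyl member.

Which distance at the transition state goes with the barrier in this pair?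

In this pair the lower barrier in electronic energy above the complex of the two partners at ωB97M-V/def2-TZVP//B3LYP-D3(BJ)/def2-SVP in the gas phase goes with the longer C6-C4 distance at the transition state.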